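Both reactants are four-membered lactam rings, `O=[C:1]1[NH:2][CH:4](O)[CH2:7]1` and `N[CH:4]1[NH:2][C:1](=O)[CH2:7]1`. The ring runs C1, N2, C4, C7 and back to C1. C1 bears the carbonyl oxygen, N2 one hydrogen, C7 two hydrogens. C4 carries the only group that differs: a hydroxy group in one member, an amino group in the other.

What happens to the ring? C4-N2 breaks and C7-C1 breaks, on opposite sides of the ring. C1 and N2 leave as `N=C=O`, while C4 and C7 end up as the two carbons of `C=CO` or `C=CN`. The varied group thus sits directly on an atom that gives up a bond.

What would one expect from the structures alone? The forecaster reasoned that the ring would open unevenly, with the bond from C4 to nitrogen stretching ahead of the other. It reasoned that positive character would then build on C4. The forecaster argued that nitrogen, as the less electronegative atom, would give its lone pair to such a carbon more readily than oxygen would. The amino member was therefore expected to have the lower barrier, by a gap that the forecaster also put a figure on.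

How high are the two barriers? For what follows, energies are given in electronic energy at ωB97M-V/def2-TZVP//B3LYP-D3(BJ)/def2-SVP in the gas phase, unless something else is named, and a barrier is counted from the minimum at the reactant end of the path. On the order of the two: the blind forecast that the amino member would have the lower barrier holds: the barrier in electronic energy above the minimum at the reactant end of the path at ωB97M-V/def2-TZVP//B3LYP-D3(BJ)/def2-SVP in the gas phase for the hydroxy member, 44.0 kcal/mol, is higher than that for the amino member, 33.1 kcal/mol. The calculation gives the difference directly: the barrier in electronic energy above the minimum at the reactant end of the path at ωB97M-V/def2-TZVP//B3LYP-D3(BJ)/def2-SVP in the gas phase of the hydroxy member lies 10.9 kcal/mol above that of the amino member. On its size: the blind forecast of 5.0 kcal/mol for the gap by which the amino member would lie below the other, both barriers taken in electronic energy above the minimum at the reactant end of the path at ωB97M-V/def2-TZVP//B3LYP-D3(BJ)/def2-SVP in the gas phase, came out 5.9 kcal/mol too small.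

Where does each step end? According to the calculation, the reaction energy in electronic energy between the minima at the two ends of the path at ωB97M-V/def2-TZVP//B3LYP-D3(BJ)/def2-SVP in the gas phase for the amino member, 9.9 kcal/mol, and that for the hydroxy member, 9.9 kcal/mol, are about the same.

Now the transition states, where the bond orders are of Wiberg's kind, in the IAO basis and the charges are IAO charges, at B3LYP-D3(BJ)/def2-SVP. The bond at the substituted carbon is C4-N2. In the calculation C4-N2 is further along than C7-C1 at the transition state of the hydroxy member, and C4-N2 is further along than C7-C1 at the transition state of the amino member. The calculation also finds that the transition state is late in both members. For the length of this bond it gives that C4-N2 at the transition state of the amino member, 2.51 Å, is longer than that bond at the transition state of the hydroxy member, 2.37 Å.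

What charge sits on the atoms of that bond? The calculation finds that the charge on C4 at the transition state of the amino member, 0.15 e, is more negative than that at the transition state of the hydroxy member, 0.24 e. At the nitrogen, the charge on N2 at the transition state of the hydroxy member, -0.63 e, is more positive than that at the transition state of the amino member, -0.66 e.

The other breaking bond is C7-C1. Here the calculation finds that C7-C1 at the transition state of the hydroxy member, 1.82 Å, is longer than that bond at the transition state of the amino member, 1.72 Å.

And which length of this bond at the transition state goes with the lower barrier?

In this pair the lower barrier in electronic energy above the minimum at the reactant end of the path at ωB97M-V/def2-TZVP//B3LYP-D3(BJ)/def2-SVP in the gas phase goes with the shorter C7-C1 distance at the transition state.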